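`C[C:8]1(C)[NH:2]O[C:3](=O)[C@@H:4]1N`

The ring in which the bonds change has four atoms at the saddle point, N2, C3, C4 and C8, and the reaction is `C[C:8]1(C)[NH:2]O[C:3](=O)[C@@H:4]1N>>C[C:8](C)=[CH:4]N.O=[C:3]1O[NH:2]1`. Sorted by what happens to the bonds, this step stands with steps that start from one molecule, from two public data sets, recomputed at one level, in which likewise a carbon-nitrogen bond forms, a carbon-carbon bond breaks, a carbon-nitrogen bond breaks and a carbon-carbon single bond becomes a double bond. Of a structure only the changing bonds, and which of them have an atom in common, decide on membership; 10 non-hydrogen atoms is the largest member's size. Now the drawing, atom by atom. The reactant is a single molecule built on a five-membered ring: C8, N2, an unlabelled oxygen, C3 and C4, with C4 closing back to C8. C8 carries two methyl groups. N2 carries one hydrogen and is the nitrogen of a nitrogen-oxygen bond inside that ring. C3 is a carbonyl carbon, its other single bonds going to the ring oxygen and to C4. C4 is a stereocentre with one hydrogen and an amino group on it. Two ring bonds are lost: C4-C3 breaks and C8-N2 breaks, which opens the molecule into two products. N2-C3 is the new bond, and it closes a three-membered ring of N2, C3 and the oxygen that linked them, with a carbonyl at C3 and a hydrogen on N2. C8-C4 rises to a double bond, in an open-chain alkene that has the two methyl groups on C8 and the amino group and one hydrogen on C4. One level throughout, B3LYP-D3(BJ)/def2-SVP, gas phase, geometries and harmonic frequencies included; in this class one molecule passes through the saddle point; each barrier is taken from the minimum at the reactant end of the path. The energy that vibrations keep at absolute zero, the zero-point energy, differs between starting point and saddle point: that difference is added to the electronic barrier. In electronic energy the barrier is 76.2 kcal/mol, with zero-point energy 72.3 kcal/mol: this step's correction comes to -3.9 kcal/mol. 387 of this class's steps give a median correction of -2.6 kcal/mol; their middle four fifths span -3.4 kcal/mol to -1.6 kcal/mol; the step told here lies under that range. A margin of 1.0 kcal/mol around the electronic barrier less 2.6 kcal/mol took in at least four in five of these steps: keep it for a further step. What the median correction gives here, 73.6 kcal/mol, misses the computed 72.3 kcal/mol by 1.3 kcal/mol: outside the margin.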